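Propyl member: `CCC[C@H:9]1[CH2:8][C:3](=O)[O:2]1>>CCC[CH:9]=[CH2:8].O=[C:3]=[O:2]`. Methoxycarbonyl member: `COC(=O)[C@H:9]1[CH2:8][C:3](=O)[O:2]1>>COC(=O)[CH:9]=[CH2:8].O=[C:3]=[O:2]`. The two reactions drawn here belong to one class: read from left to right, each is a loss of carbon dioxide from a beta-lactone ([2+2] cycloreversion to an alkene).

Same in both: the reactant is a beta-lactone, a four-membered ring of O2, C3, C8 and C9, with a carbonyl oxygen on C3 outside the ring. C8 is a methylene; C9 carries one hydrogen and one further group. Two ring bonds break, C8-C3 and C9-O2, and the ring comes apart into two molecules. C8-C9 rises to a double bond, and O2-C3 rises to a double bond. The one thing changed is the group on C9, an atom of a breaking bond. The propyl member has a straight chain of three carbons there; the methoxycarbonyl member has a methyl ester, its carbonyl carbon bonded directly to C9. Products: carbon dioxide in both, built from C3, O2 and the carbonyl oxygen; beside it, the propyl member gives the alkene with its propyl chain on C9, and the methoxycarbonyl member gives methyl acrylate.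

One set of geometries, from B3LYP-D3(BJ)/def2-SVP, serves both levels; at 1.0 kcal/mol or less a gap counts as too close to call; the barriers are told in electronic energy, in the gas phase; either member's barrier starts from the reactant at its lowest located minimum. The barriers at M06-2X/def2-TZVP are 41.4 kcal/mol for the propyl member and 46.3 kcal/mol for the methoxycarbonyl member; between the two lies a gap of 4.9 kcal/mol, the propyl member being the lower. At ωB97M-V/def2-TZVP the calculation gives 40.5 kcal/mol for the propyl member and 44.8 kcal/mol for the methoxycarbonyl member; the propyl member's is the lower by 4.3 kcal/mol. Going from M06-2X/def2-TZVP to ωB97M-V/def2-TZVP, the barrier of the propyl member moves by -0.9 kcal/mol, that of the methoxycarbonyl member by -1.5 kcal/mol; the methoxycarbonyl member's barrier less the propyl member's makes a gap of +4.9 kcal/mol before the change and of +4.3 kcal/mol after, a move of 0.6 kcal/mol. Across 196 counted pairs of 106 reactions in this class, the median size of a barrier's move is 0.6 kcal/mol, that of a gap's move 0.3 kcal/mol; 0.5 kcal/mol or less holds for eight of ten gaps; where the gap is called at M06-2X/def2-TZVP, in 145 pairs, the order holds at ωB97M-V/def2-TZVP in 139, turns in none and is too close to call in 6; this pair is among those counted. Turning to a further pair of the class, the gap at ωB97M-V/def2-TZVP is usually found within 0.5 kcal/mol of the gap at M06-2X/def2-TZVP; against a gap's 0.3 kcal/mol, a barrier's own median move is 0.6 kcal/mol: twice as much or more; the 0.5 kcal/mol comes from the spread of the gaps' moves and holds nothing of the error of either level. This pair's gap moves by 0.6 kcal/mol, beyond the 0.5 kcal/mol that eight of ten keep; the order of the two holds, with the propyl member the lower at M06-2X/def2-TZVP as at ωB97M-V/def2-TZVP.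

How often such an estimate holds was counted on some computed cases of the class; for further cases it may hold less often.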